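`CC(=O)OCc1ccc[n:8][c:6]1[N:5]=[N+:1]=[N-:2]`

Look at the pyridine ring you are given: the azide group sits on C6, and the ring nitrogen N8 is a direct neighbour of C6. On the other side of C6, the adjacent ring carbon carries a side chain that ends in an ester group. Here is the step as drawn: `CC(=O)OCc1ccc[n:8][c:6]1[N:5]=[N+:1]=[N-:2]>>CC(=O)OCc1ccc[n:8]2[c:6]1[n:5][n:1][n:2]2`. As drawn, from left to right, this step is an azide-tetrazole ring closure. What has to happen? The new bond N8-N2 forms, from the ring nitrogen to the end of the azide. The product as drawn carries a new five-membered ring fused to the pyridine.

What should the climb cost? The forecaster reasoned that the cost would lie in bending the azide and bringing N2 within bonding distance of N8. The forecaster judged the closure to be thermally accessible. It expected the ester side chain to pull a little density from N8 and raise the barrier slightly. For the balance of the step, the forecaster reasoned that the product would gain a new ring and a new nitrogen-nitrogen sigma bond, but it reasoned too that the cumulated azide linkage would be lost. It expected the fused product to be favoured, with the ester side chain trimming that preference.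

So how high is the climb? What follows is electronic energy at ωB97M-V/def2-TZVP on geometries from B3LYP-D3(BJ)/def2-SVP in the gas phase wherever nothing else is named, with each barrier counted from the reactant at its lowest located minimum. The calculation arrives at a barrier in electronic energy above the reactant at its lowest located minimum at ωB97M-V/def2-TZVP//B3LYP-D3(BJ)/def2-SVP in the gas phase that comes to 20.3 kcal/mol. The blind forecast of 22.0 kcal/mol for the barrier in electronic energy above the reactant at its lowest located minimum at ωB97M-V/def2-TZVP//B3LYP-D3(BJ)/def2-SVP in the gas phase came out 1.7 kcal/mol too high, which counts as a hit.

Now walk through the kinds of energy. Next on the way comes a barrier in electronic energy with zero-point energy above the reactant at its lowest located minimum at ωB97M-V/def2-TZVP//B3LYP-D3(BJ)/def2-SVP in the gas phase that comes to 19.4 kcal/mol. The enthalpy of activation is the heat content of the saddle point minus that of the reactant, with zero-point and thermal vibrational energy included. For this step you find a barrier in enthalpy above the reactant at its lowest located minimum at ωB97M-V/def2-TZVP//B3LYP-D3(BJ)/def2-SVP in the gas phase that comes to 18.9 kcal/mol. The following rung holds a barrier in free energy (harmonic, 1 atm) above the reactant at its lowest located minimum at ωB97M-V/def2-TZVP//B3LYP-D3(BJ)/def2-SVP in the gas phase that comes to 19.8 kcal/mol. Treat the low modes differently and you meet a barrier in free energy (low modes after Grimme, 1 atm) above the reactant at its lowest located minimum at ωB97M-V/def2-TZVP//B3LYP-D3(BJ)/def2-SVP in the gas phase that comes to 19.9 kcal/mol. What about the standard state? The harmonic treatment gives a barrier in free energy (harmonic, 1 M) above the reactant at its lowest located minimum at ωB97M-V/def2-TZVP//B3LYP-D3(BJ)/def2-SVP in the gas phase that comes to 19.8 kcal/mol. Its low-mode partner is a barrier in free energy (low modes after Grimme, 1 M) above the reactant at its lowest located minimum at ωB97M-V/def2-TZVP//B3LYP-D3(BJ)/def2-SVP in the gas phase that comes to 19.9 kcal/mol.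

From where do you count? Everything so far starts at the zero named above. The minimum at the reactant end of the path is a starting point of its own, and from there you read a barrier in electronic energy above the minimum at the reactant end of the path at ωB97M-V/def2-TZVP//B3LYP-D3(BJ)/def2-SVP in the gas phase that comes to 19.4 kcal/mol.

Where does the step lead? The path ends with a reaction energy in electronic energy between the minima at the two ends of the path at ωB97M-V/def2-TZVP//B3LYP-D3(BJ)/def2-SVP in the gas phase that comes to -5.4 kcal/mol. Next stands a reaction energy in electronic energy between the separate, relaxed molecules of the two sides at ωB97M-V/def2-TZVP//B3LYP-D3(BJ)/def2-SVP in the gas phase that comes to -4.9 kcal/mol. You also find a reaction energy in electronic energy between the minima at the two ends of the path at B3LYP-D3(BJ)/def2-SVP in the gas phase that comes to 0.6 kcal/mol. The blind forecast of -4.0 kcal/mol for the reaction energy in electronic energy between the separate, relaxed molecules of the two sides at ωB97M-V/def2-TZVP//B3LYP-D3(BJ)/def2-SVP in the gas phase came out 0.9 kcal/mol too high, which counts as a hit.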